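`[N-:4]=[N+:1]=[O:2].COC(=O)C[C:8]#[C:6]C`

The bonds to be made are O2-C6 and N4-C8, and none is drawn as broken outright, in the reaction `[N-:4]=[N+:1]=[O:2].COC(=O)C[C:8]#[C:6]C>>COC(=O)C[c:8]1[n:4][n:1][o:2][c:6]1C`. The step drawn here, read from left to right, is a 1,3-dipolar cycloaddition of nitrous oxide to an alkyne. Nitrous oxide is an open chain of three atoms: N1 stands in the middle with a formal positive charge and a double bond to each end, N4 is the terminal nitrogen with a formal negative charge, and O2 is the terminal oxygen with no formal charge. In the alkyne, a triple bond joins C6 and C8. C6 carries a methyl group. C8 carries a methylene group, and that methylene is attached to the carbonyl carbon of a methyl ester. O2 bonds to C6, the methyl end of the triple bond, and N4 bonds to C8, the methylene end. The product holds a new ring of five atoms with no formal charge, in which O2-N1 and C6-C8, double and triple in the starting molecules, are ring bonds. C6 now bears O2 and the methyl group; C8 bears N4 and the methylene group. Both barriers count from the separated molecules, at B3LYP-D3(BJ)/def2-SVP in the gas phase, with geometries and harmonic frequencies of that level; in this class two molecules meet at the saddle point. Zero-point energy is what a molecule's vibrations keep at absolute zero; a barrier takes in its change from starting point to saddle point. This step's barrier: 22.7 kcal/mol in electronic energy, 23.4 kcal/mol with zero-point energy; the correction is +0.7 kcal/mol. Four in five of 119 counted steps of the class show a correction from +0.5 kcal/mol to +0.7 kcal/mol, median +0.6 kcal/mol; this step's correction lies at the upper end of that range. With 0.6 kcal/mol added, the electronic barrier met the barrier with zero-point energy within 0.1 kcal/mol in at least four of five counted steps; the same serves for a further step of the class. 22.7 kcal/mol plus 0.6 kcal/mol makes 23.3 kcal/mol; computed: 23.4 kcal/mol; the gap, 0.1 kcal/mol, lies inside the margin.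

How often such an estimate holds was counted on some computed cases of the class; for further cases it may hold less often.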